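`CC(=O)[C:8]#[N+:6][N-:7]C.N#C[C:9](C#N)=[CH2:1]`

Which bonds are new and which are gone when the two molecules of this step become the one on the product side, and what sits at the atoms concerned?

The ring in question has five atoms, C8, N6, N7, C9 and C1, and the step that closes it is `CC(=O)[C:8]#[N+:6][N-:7]C.N#C[C:9](C#N)=[CH2:1]>>CC(=O)[C:8]1=[N:6][N:7](C)[C:9](C#N)(C#N)[CH2:1]1`. The step drawn here, read from left to right, is a 1,3-dipolar cycloaddition of a nitrile imine to an alkene.

The nitrile imine, `C[N-:7][N+:6]#[C:8]C(C)=O`, has C8 joined by a triple bond to N6, and N6 joined by a single bond to N7; N6 bears the formal positive charge and N7 the formal negative one. C8 carries an acetyl group and N7 a methyl group. The alkene, `[CH2:1]=[C:9](C#N)C#N`, has its double bond C1-C9 between a methylene end, C1, and C9, which carries two cyano groups. The product, `CC(=O)[C:8]1=[N:6][N:7](C)[C:9](C#N)(C#N)[CH2:1]1`, is one neutral molecule. Two bonds are new there: C8-C1 and N7-C9. C1-C9 drops to a single bond. C8-N6, drawn triple on the reactant side, is drawn double in the product, and the formal charges on N6 and N7 are gone. No pair of atoms bonded on the reactant side is parted on the product side.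

Throughout this class two molecules become one; everything here is at B3LYP-D3(BJ)/def2-SVP in the gas phase, the geometries and harmonic frequencies too; a reaction energy here is the product side's energy less the reactant side's, taken between the separate, relaxed molecules of the two sides; each species counts as an ideal gas at 1 atm, 298.15 K. This step's reaction energy is -60.8 kcal/mol in electronic energy and -42.4 kcal/mol in free energy: a correction of +18.4 kcal/mol. +15.4 kcal/mol is the entropy term by itself: two freely moving molecules have become one, which trades translation and rotation for vibration; the remaining +3.0 kcal/mol of the correction comes from zero-point energy and thermal enthalpy. Over all 22,021 computed steps in which two molecules become one, whatever their class, none larger than 28 non-hydrogen atoms, the median correction is +18.1 kcal/mol, four in five from +16.1 kcal/mol to +19.7 kcal/mol; for a similar step of a class not counted here: add 18.1 kcal/mol to its electronic reaction energy; margin 2.0 kcal/mol. That count is mostly of cycloadditions, though, and a whole class of any kind can lie outside its margin, often at about 15 kcal/mol. Among 324 counted steps of this class the median correction is +19.0 kcal/mol; +18.1 kcal/mol to +20.4 kcal/mol holds four in five; this step's own correction lies inside that range. With the class known, add 19.0 kcal/mol to a further step's electronic reaction energy to get the one in free energy, with a margin of 1.4 kcal/mol (how far that range reaches from its median); both margins are on the correction between the two kinds of energy, neither on the level's own error. This step by the coarser rule: -42.7 kcal/mol, against -42.4 kcal/mol from the calculation, a gap of 0.3 kcal/mol, inside that rule's margin of 2.0 kcal/mol. By the class's median, -60.8 kcal/mol plus 19.0 kcal/mol, the estimate for this step is -41.8 kcal/mol: a gap of 0.6 kcal/mol to the computed -42.4 kcal/mol, inside the class's margin of 1.4 kcal/mol; here the coarser rule comes nearer.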